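I start with the drawing. The reactant `N[c:9]1[cH:5]o[c:6](=O)[nH:7]1` is a ring of five atoms as drawn. C9 carries an amino group and sits between C5 and N7. C5 bears one hydrogen and is bonded to the ring oxygen. C6 is the carbonyl carbon, held between that same oxygen and N7. N7 carries a hydrogen.

Now the product, `N[C+:9]([C@H:5]1O[C:6]1=O)[NH-:7]`. C5 is bonded to C6 there. The oxygen still links both carbons, so a ring of three atoms is drawn. The C5-C6 bond forms. The C6-N7 bond breaks. N7 stays on C9 alone and is drawn with a negative charge, and C9 is drawn with a positive one. C9 now hangs outside the small ring, still holding its amino group.

I go on to the saddle point. The reacting atoms C5, C6, N7 and C9 form a ring of four atoms there. C6 lets go of N7 and takes hold of C5.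

The saddle point and the minima on both sides were optimised at B3LYP-D3(BJ)/def2-SVP. The other levels are single points on those geometries. What is open? How high is the barrier at the geometry's own level? What does each further level give for it? What does the reaction energy come to?

I fix the convention: what follows is electronic energy at B3LYP-D3(BJ)/def2-SVP in the gas phase wherever nothing else is named, with each barrier counted from the minimum at the reactant end of the path.

Barriers come next, and the barrier in electronic energy above the minimum at the reactant end of the path in the gas phase, always with the saddle point and the minima on both sides as optimised at B3LYP-D3(BJ)/def2-SVP, comes to 69.8 kcal/mol at B3LYP-D3(BJ)/def2-SVP, 69.3 kcal/mol at B3LYP/def2-SVP and 69.6 kcal/mol at M06-2X/def2-TZVP.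

Then the reaction energies. At the geometry's own level I find a reaction energy in electronic energy between the minima at the two ends of the path at B3LYP-D3(BJ)/def2-SVP in the gas phase that comes to 37.1 kcal/mol. Next comes a reaction energy in electronic energy between the minima at the two ends of the path at B3LYP/def2-SVP//B3LYP-D3(BJ)/def2-SVP in the gas phase that comes to 36.7 kcal/mol. The third level yields a reaction energy in electronic energy between the minima at the two ends of the path at M06-2X/def2-TZVP//B3LYP-D3(BJ)/def2-SVP in the gas phase that comes to 35.5 kcal/mol.

Now the shifts, in the same order of levels. In electronic energy in the gas phase, the change from B3LYP-D3(BJ)/def2-SVP to B3LYP/def2-SVP//B3LYP-D3(BJ)/def2-SVP moves the barrier, counted from the minimum at the reactant end of the path, by 0.5 kcal/mol, which counts as about the same. In electronic energy in the gas phase, the change from B3LYP-D3(BJ)/def2-SVP to M06-2X/def2-TZVP//B3LYP-D3(BJ)/def2-SVP moves the barrier, counted from the minimum at the reactant end of the path, by 0.2 kcal/mol, which counts as about the same.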